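Notes to self on `C/[CH:5]=[CH:6]/[O:9][C:3]([NH2:2])=O`. Reading the drawing first: C5 and C6 are the two alkene carbons. C5 bears a methyl group, C6 bears the oxygen O9. That oxygen is bonded to the carbonyl carbon C3, and C3 also carries the amino nitrogen N2. Everything that reacts sits within a few atoms of the alkene.

The fork. Channel 2 is `C/[CH:5]=[CH:6]/O[C:3](=O)[NH2:2]>>C[CH:5]([CH:6]1O[C:3]1=O)[NH2:2]`. Here C3-C6 forms, N2-C5 forms, C3-N2 breaks, and C6-C5 drops to a single bond. The product has a three-membered ring made of C6, the ring oxygen and C3, with the amino group now on C5. Channel 1 is `C/[CH:5]=[CH:6]/[O:9][C:3](N)=O>>C[CH:5]([C:3](N)=O)[CH:6]=[O:9]`. Here C3-C5 forms, C3-O9 breaks, C6-O9 rises to a double bond and C6-C5 drops to a single bond, giving an aldehyde next to a primary amide. In both channels the reacting atoms form a ring of four at the saddle point.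

What one would expect from the structures alone: the forecaster reasoned that channel 1 pairs an electrophilic carbonyl carbon with a nucleophilic alkene carbon. It reasoned that the amino group would weaken the bond that has to break. For channel 2 the forecaster argued that three bonds would have to change at once, and that the small lactone ring would burden the transition state. It thought that the bond from the carbonyl carbon to nitrogen would be costly to break. The forecaster expected that channel 1 would have the lower barrier, by a wide margin.

Now the saddle points, channel 2 before channel 1. A note on the measure: bond orders are Wiberg bond orders in the IAO basis, at B3LYP-D3(BJ)/def2-SVP on the data set's geometries. The geometry of channel 2 shows C3-C6 at 1.63 Å and N2-C5 at 1.98 Å and C3-N2 at 1.54 Å at the transition state of channel 2. On the progress of the bonds there: on average the three forming and breaking bonds stand at 47% of their change in bond order, and C3-C6 is further along than C3-N2 at the transition state of channel 2. The geometry of channel 1 shows C3-C5 at 2.20 Å and C3-O9 at 1.88 Å at the transition state of channel 1. On its bonds: on average the two forming and breaking bonds stand at 46% of their change in bond order, and at the transition state of channel 1, C3-O9 is further along than C3-C5. On position: the transition state is central in both channels. On how evenly the bonds change: the synchronicity at the transition state of channel 2, 0.84, is larger than that at the transition state of channel 1, 0.71.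

Energies next; convention for these notes: energies are given in electronic energy at B3LYP-D3/TZVP in the gas phase, unless something else is named, and a barrier is counted from the reactant as the data set optimised it on its own. The energies are the RGD1 data set's own, at B3LYP-D3/TZVP; the set assigned each saddle point to its reaction with a trained classifier and reports no path followed from any of them at a DFT level; bond orders and charges are ours, at B3LYP-D3(BJ)/def2-SVP on the data set's geometries. On which barrier is which: the blind forecast that channel 1 would have the lower barrier holds: the barrier in electronic energy at B3LYP-D3/TZVP in the gas phase (above the reactant as the data set optimised it on its own) on channel 2, 84.7 kcal/mol, is higher than that on channel 1, 59.5 kcal/mol. The calculation gives the difference directly: the barrier in electronic energy at B3LYP-D3/TZVP in the gas phase (above the reactant as the data set optimised it on its own) of channel 2 lies 25.2 kcal/mol above that of channel 1. On the size of the gap: the blind forecast of 25.0 kcal/mol for the gap by which channel 1 would lie below the other, both barriers taken in electronic energy at B3LYP-D3/TZVP in the gas phase (above the reactant as the data set optimised it on its own), came out 0.2 kcal/mol too small, which counts as a hit. For the two product sides, the reaction energy in electronic energy at B3LYP-D3/TZVP in the gas phase (between the molecules of the two sides, each as the data set optimised it on its own) on channel 1, -4.7 kcal/mol, is lower than that on channel 2, 32.8 kcal/mol. No winner is named among these channels: the data set holds further channels from this reactant that are not told here.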